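Groups at the reacting atoms, straight off the drawing of `O=[N+]([O-])c1ccc([C:2]2=[C:9](Cl)[C@H:6]3CC[C@@H:3]2[C:8]3=[O:1])cc1`: C8 is a ketone carbon bearing O1, flanked by C3 and C6, and each of those two carries one hydrogen and a ring methylene group. C3 also has C2 as a neighbour, with a para-nitrophenyl group on it, and C6 has C9 as a neighbour, with a chlorine on it. The whole step as drawn: `O=[N+]([O-])c1ccc([C:2]2=[C:9](Cl)[C@H:6]3CC[C@@H:3]2[C:8]3=[O:1])cc1>>[O+:1]#[C-:8].O=[N+]([O-])c1ccc([C:2]2=[CH:3]CC[CH:6]=[C:9]2Cl)cc1`. The step drawn here, read from left to right, is a cheletropic loss of carbon monoxide from a cyclic ketone to a diene. The left side is one molecule, a bicyclic ketone: a six-membered ring spanned by a one-carbon carbonyl bridge. C3 and C6 are its bridgeheads, both drawn as stereocentres. One link between them is the ring double bond of C2 and C9, the other is the pair of methylene groups. The right side is two molecules. One is carbon monoxide, made up of C8 and O1, with a formal plus charge on oxygen and a formal minus charge on carbon. The other is the diene, a six-membered ring with two ring double bonds. Two bonds break: C6-C8 and C3-C8. No new bond joins atoms that were apart in the ketone. C6-C9 rises to a double bond, and so does C2-C3. C9-C2 drops to a single bond. C8-O1, a double bond in the ketone, is a triple bond in carbon monoxide. C3 and C6 are the two ends of the diene, and neither is drawn as a stereocentre there. Reaction energies are differences between the separate, relaxed molecules of the two sides; the energies are electronic, in the gas phase; one set of geometries, optimised at B3LYP-D3(BJ)/def2-SVP, serves both levels. From B3LYP-D3(BJ)/def2-SVP to B3LYP-D3(BJ)/def2-TZVP this step's reaction energy goes from 13.2 kcal/mol to 7.2 kcal/mol; that is a shift of -6.0 kcal/mol. Over 454 counted steps of this class, shifts run from -6.9 kcal/mol to -5.6 kcal/mol in eight cases of ten, with a median of -6.3 kcal/mol; among those counted, this step lies inside that span. With a further step of this class in hand, its reaction energy at B3LYP-D3(BJ)/def2-SVP less 6.3 kcal/mol stands for the one at B3LYP-D3(BJ)/def2-TZVP, with a margin of 0.7 kcal/mol, that span's farthest reach from its median; that margin is on the change of level alone. For this step the rule yields 13.2 kcal/mol less 6.3 kcal/mol, that is 6.9 kcal/mol, against 7.2 kcal/mol at B3LYP-D3(BJ)/def2-TZVP, 0.3 kcal/mol away, inside the margin.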